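Notes for later, reading the drawing with the reacting atoms labelled: `C=CC[N+:3](=[CH2:7])[O-:9].CC(=O)N[CH:4]=[CH2:5]>>C=CC[N:3]1[CH2:7][C@H:4](NC(C)=O)[CH2:5][O:9]1`.

As drawn, from left to right, this step is a 1,3-dipolar cycloaddition of a nitrone to an alkene.

On the nitrone, N3 carries the allyl group, a formal plus charge and a double bond to C7, a methylene end. O9 is joined to N3 by a single bond and holds the formal minus charge. On the alkene partner, C4 carries one hydrogen and the acetamido group, attached through its nitrogen, while C5 is a methylene end with nothing else on it.

The product side is one neutral molecule, with both formal charges gone. Two bonds form. C7-C4 is a new bond, joining the nitrone's carbon to the carbon that bears the acetamido group. O9-C5 is the other new bond, joining the nitrone's oxygen to the methylene end of the alkene. C7-N3 drops to a single bond, and C4-C5 drops to a single bond. The new ring has five members: a nitrogen and an oxygen bonded to each other, plus three carbons. N3 now has three single bonds, to the allyl group, C7 and O9. C4 is a stereocentre in the product, drawn as one configuration, with its hydrogen, the acetamido group, C7 and C5 around it.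

A reaction energy is the difference between the separate, relaxed molecules of the two sides; one set of geometries, optimised at B3LYP-D3(BJ)/def2-SVP, serves both levels; electronic energies in the gas phase are used throughout.

At B3LYP-D3(BJ)/def2-SVP this step's reaction energy is -26.3 kcal/mol; at B3LYP-D3(BJ)/def2-TZVP it is -19.6 kcal/mol: a shift of +6.7 kcal/mol.

Among the 482 steps counted for this class, the same change of level shifts the reaction energy by +7.3 kcal/mol in the median, by +6.2 kcal/mol to +8.4 kcal/mol in eight of ten; this step is among those counted and lies inside that span.

On a further step of the class, add 7.3 kcal/mol to its reaction energy at B3LYP-D3(BJ)/def2-SVP to estimate the one at B3LYP-D3(BJ)/def2-TZVP, usually to within 1.1 kcal/mol, that span's farthest reach from its median; the margin tells how well the one level can stand in for the other in this class, not how accurate either is.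

On this step: -26.3 kcal/mol plus 7.3 kcal/mol gives -19.0 kcal/mol; at B3LYP-D3(BJ)/def2-TZVP the calculation gives -19.6 kcal/mol, 0.6 kcal/mol away, inside the margin.

How often such an estimate holds was counted on some computed cases of the class; for further cases it may hold less often.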